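The bonds to be made and broken in `C[Si](C)(C)[N:6]=[N+:5]=[N-:7].[CH2:1]=[CH2:8]>>C[Si](C)(C)[N:6]1[N:5]=[N:7][CH2:8][CH2:1]1` are read from the two sides of the drawing: N6-C1 and N7-C8 have to be made, and no bond is drawn as broken. As drawn, from left to right, this step is a 1,3-dipolar cycloaddition of an azide to an alkene. The azide is trimethylsilyl azide, a nitrogen chain running N6, N5, N7. N6 carries the silicon of the trimethylsilyl group, N5 bears a formal positive charge, and the terminal N7 bears a formal negative charge. The alkene is ethene, with two methylene ends, C1 and C8, and no substituent at either. N6-N5 drops to a single bond, and C1-C8 drops to a single bond. The product has no formal charges, and N6, N5, N7, C8 and C1 make up its five-membered ring. Within it, N6 has three neighbours: silicon, N5 and C1. As its zero a barrier has the separated molecules; no structure was relaxed in a solvent model: each such model acts on the gas-phase geometries as they are; all barriers rest on electronic energies from B3LYP-D3(BJ)/def2-SVP. For this step a barrier of 16.6 kcal/mol in the gas phase stands beside one of 17.2 kcal/mol in a conductor-like polarizable continuum model of toluene, and the shift is +0.6 kcal/mol. Looking at all 759 counted steps of this class, the median of the shifts is +0.9 kcal/mol, and +0.4 kcal/mol to +1.6 kcal/mol is the span of eight in ten; this step belongs to those counted and lies within that span. Where a further step of this class comes in, the estimate of the barrier in the conductor-like model of toluene is the value in the gas phase plus 0.9 kcal/mol, the margin being 0.7 kcal/mol, the span's greatest distance from the median; the margin speaks of the shift alone and leaves open whether the continuum model is right; at 0.7 kcal/mol the margin is over half of the median's 0.9 kcal/mol: the rule says which way the barrier shifts rather than how far. For the step at hand, 16.6 kcal/mol plus 0.9 kcal/mol gives 17.5 kcal/mol, and the calculation in the conductor-like model of toluene has 17.2 kcal/mol, a distance of 0.3 kcal/mol, inside the margin; had nothing been added, 0.6 kcal/mol would lie between the two.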